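A: Start with the drawn reactant, `FC(F)/[CH:7]=[CH:8]\[CH2:3][O:9][CH:1]=[CH2:5]`. The difluoromethyl group sits on C7, one end of the cis double bond between C7 and C8. C8 is joined to the methylene carbon C3, C3 to the ether oxygen O9, and O9 to C1 of the vinyl end. The terminal carbon of that end, C5, carries no group.

B: So C5 and C7 are the two ends of one chain?

A: Yes. Six atoms lie in a row: C5, C1, O9, C3, C8, C7. C5-C7 forms and O9-C3 breaks. In the same step C1-O9 rises to a double bond and C3-C8 rises to a double bond. C5-C1 drops to a single bond, and C8-C7 drops to a single bond. The whole change is `FC(F)/[CH:7]=[CH:8]\[CH2:3][O:9][CH:1]=[CH2:5]>>FC(F)[C@H:7]([CH2:5][CH:1]=[O:9])[CH:8]=[CH2:3]`, and it gives `[CH2:3]=[CH:8][C@@H:7]([CH2:5][CH:1]=[O:9])C(F)F`. There C7 keeps the difluoromethyl group and also carries C8, now part of a terminal vinyl group, and C5, which is bonded to C1 of the new aldehyde group.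

B: Where is the fork, if both paths change the same bonds?

A: In the name of the shape. On both paths the reacting atoms form a ring of six atoms at the transition state. It is a chair on one path and a boat on the other.

B: What would one expect from the structures alone?

A: The forecaster reasoned that the boat brings the ends of the two reacting halves into an eclipsed arrangement. It reasoned that C8 and C1 would repel each other there. The forecaster thought that the cis difluoromethyl group would have to take a pseudoaxial place in the chair. It argued that this place near the forming bond and O9 would carry a penalty. The forecaster judged that the penalty would be real but would only partly use up the chair's margin. The forecaster expected that the chair path would have the lower barrier by a reduced margin.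

B: Then the energies.

A: Energies are given in electronic energy at ωB97M-V/def2-TZVP//B3LYP-D3(BJ)/def2-SVP in the gas phase, unless something else is named, and a barrier is counted from the reactant at its lowest located minimum. With the two paths side by side, the blind forecast that the chair path would have the lower barrier holds: the barrier in electronic energy above the reactant at its lowest located minimum at ωB97M-V/def2-TZVP//B3LYP-D3(BJ)/def2-SVP in the gas phase on the chair path, 33.1 kcal/mol, is lower than that on the boat path, 39.1 kcal/mol.

B: And the size of the gap?

A: The blind forecast of 2.5 kcal/mol for the gap by which the chair path would lie below the other, both barriers taken in electronic energy above the reactant at its lowest located minimum at ωB97M-V/def2-TZVP//B3LYP-D3(BJ)/def2-SVP in the gas phase, came out 3.5 kcal/mol too small. Between the two saddle points, the barrier in electronic energy above the reactant at its lowest located minimum at ωB97M-V/def2-TZVP//B3LYP-D3(BJ)/def2-SVP in the gas phase of the boat path lies 6.0 kcal/mol above that of the chair path.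

B: The choice between the two, then?

A: The chair path is favoured over the boat path, of the paths computed.

B: Does the product side set them apart?

A: The reaction energy in electronic energy between the separate, relaxed molecules of the two sides at ωB97M-V/def2-TZVP//B3LYP-D3(BJ)/def2-SVP in the gas phase on the chair path, -20.8 kcal/mol, and that on the boat path, -20.8 kcal/mol, are about the same.

B: Now the transition states themselves. How far has each bond come?

A: By bond order is meant the Wiberg bond order in the IAO basis, by charge the IAO charge, at B3LYP-D3(BJ)/def2-SVP. As for the place on the path, the transition state is central in both paths. Set side by side, the two paths are about the same in the share of its change in bond order that C5-C7 has made, the charge on O9, the charge on C3 and the charge on C7, all at the transition state.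

B: And the breaking bond?

A: The share of its change in bond order that O9-C3 has made at the boat transition state, 57%, is larger than that at the chair transition state, 51%.

B: How does it stand against the forming bond on each path?

A: At the chair transition state, C5-C7 is less advanced than O9-C3, and O9-C3 is further along than C5-C7 at the boat transition state.

B: What charge does the vinyl terminus carry at the two saddle points?

A: The calculation has -0.31 e on C5 at the chair transition state and -0.33 e on C5 at the boat transition state.

B: One more pair of barriers, from the functional behind the geometries?

A: For comparison, the barrier in electronic energy above the reactant at its lowest located minimum at B3LYP-D3(BJ)/def2-SVP in the gas phase on the boat path, 33.3 kcal/mol, is higher than that on the chair path, 28.4 kcal/mol.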